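Question: in the step `CCOC(=O)[C@]1(C)CC/[C:3](=[O+:8]/[O-:2])[CH2:5]C1>>CCOC(=O)[C@]1(C)CC[C:3]([O:8][OH:2])=[CH:5]C1`, how high is the barrier and where on the path does the transition state lie?

Answer: at the reactant end of the path, C3 is a ring carbon doubly bonded to O8, which carries the positive formal charge, and O8 is bonded to the terminal O2, which carries the negative formal charge. C3 bears no hydrogen; besides O8 it is bonded to C5 and to a ring methylene carbon. C5 bears H5 and a second hydrogen. The ring holds six atoms. The ring carbon opposite C3 bears an ethyl ester group and a methyl group, both drawn alike on the two sides. The step drawn here, read from left to right, is a 1,4-shift of a hydrogen from the syn alkyl group of a carbonyl oxide to its end oxygen.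

The chain from C5 through C3 and O8 to O2 holds four heavy atoms, and H5 leaves one end of it for the other. From the two drawings, H5-C5 breaks and H5-O2 forms. C5-C3 rises to a double bond and C3-O8 drops to a single bond. In the product O2 bears the former H5, and O8 stays bonded to both C3 and O2. O2 has one bond in the reactant and two in the product. On the product side, C3 and C5 are the two carbons of the ring double bond.

In what comes, energies are given in electronic energy at B3LYP-D3(BJ)/def2-SVP in the gas phase and a barrier is counted from the minimum at the reactant end of the path, unless something else is named. Here, by bond order is meant the Wiberg bond order in the IAO basis, by charge the IAO charge.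

Where on the path does the transition state lie? The transition state comes at 35% of the stretch of the path in which the bonds change. The bonds to look at there are H5-O2 and H5-C5: 35% of the way along the stretch of the path in which the bonds change, the electronic energy at B3LYP-D3(BJ)/def2-SVP in the gas phase lies 14.8 kcal/mol above the minimum at the reactant end of the path; H5-O2 measures 1.37 Å (bond order 0.36), H5-C5 measures 1.34 Å (0.50).

How high is the barrier? The calculation finds a barrier that comes to 14.8 kcal/mol above the minimum at the reactant end of the path, in electronic energy at B3LYP-D3(BJ)/def2-SVP in the gas phase. Beside it stands a barrier that comes to 14.6 kcal/mol above the minimum at the reactant end of the path, in electronic energy at ωB97M-V/def2-TZVP//B3LYP-D3(BJ)/def2-SVP in the gas phase.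

How far have H5-O2 and H5-C5 changed at the transition state? At the transition state the two forming and breaking bonds stand, on average, at 42% of their change in bond order; under 40% counts as early and over 60% as late, so it is central; the per cent of the stretch measures something else, the place on the way. The path has a single stage.

Then H5-O2 and H5-C5 are the bonds to read again: 73% of the way along the stretch of the path in which the bonds change, the electronic energy at B3LYP-D3(BJ)/def2-SVP in the gas phase lies 4.5 kcal/mol below the minimum at the reactant end of the path; H5-O2 measures 0.99 Å (bond order 0.76), H5-C5 measures 1.82 Å (0.08). The point at 73% of that stretch is not the path's end: its energy stands 14.5 kcal/mol above the minimum at the product end of the path. The step has a reaction energy of -19.0 kcal/mol between the minima at the two ends of the path, in electronic energy at B3LYP-D3(BJ)/def2-SVP in the gas phase.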